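Bonds to make and break in `C[O:2][CH:7](N)[CH:3](C)[OH:1]>>C[O:2][CH:3](C)[CH:7](N)[OH:1]`: C7-O1 and C3-O2 form, C7-O2 and C3-O1 break. Sorted by what happens to the bonds, this step stands with steps that start from one molecule, from two public data sets, recomputed at one level, in which likewise two carbon-oxygen bonds form and two carbon-oxygen bonds break. Of a structure only the changing bonds, and which of them have an atom in common, decide on membership; 9 non-hydrogen atoms is the largest member's size.

Reactant first, for my own reference. It is an open chain of three carbons, with no ring anywhere in the drawing. C3 and C7 are bonded to each other, and these are the two reacting carbons. C7 is the end of the chain and carries three things besides C3: a hydrogen, an amino group and O2. O2 is the oxygen of a methoxy group, bonded to C7 on one side and to a methyl carbon on the other. C3 is the middle carbon of the chain and carries a hydrogen, a methyl group and O1. O1 is a hydroxyl oxygen with its own hydrogen. At the saddle point the reacting atoms C3, C7, O1 and O2 make a ring of four atoms. What is new in the product: C3 now bears the methoxy group through O2, alongside its methyl group and hydrogen, and C7 bears the hydroxyl group through O1, alongside its amino group and hydrogen.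

The two barriers are taken from the minimum at the reactant end of the path; one level serves throughout, B3LYP-D3(BJ)/def2-SVP in the gas phase, for geometries and harmonic frequencies too; in this class one molecule passes through the saddle point. At absolute zero the vibrations still hold energy, the zero-point energy; its change up to the saddle point corrects the electronic barrier. For this step the calculation gives 77.3 kcal/mol in electronic energy and 72.8 kcal/mol with zero-point energy: its correction is -4.5 kcal/mol. Counted over 127 of the class's steps, the correction has a median of -3.4 kcal/mol; the middle four fifths reach from -4.2 kcal/mol to -2.8 kcal/mol; the step told here lies under that range. An estimate for a further step of the class: its electronic barrier with 3.4 kcal/mol taken off, give or take 0.8 kcal/mol; at least four counted steps in five bear that out. Checked on this step itself: 73.9 kcal/mol from the rule, 72.8 kcal/mol from the calculation, a distance of 1.1 kcal/mol, outside the margin.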